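The bonds that have to be made and broken carry their atom labels in the reaction as drawn: `O=C(C(F)(F)F)[C:5]1=C[CH:3]=[CH:2][CH2:9][CH2:4]1.N#C/[CH:6]=[CH:8]/C#N>>O=C(C(F)(F)F)[c:5]1c[cH:3][cH:2][cH:9][cH:4]1.N#C[CH2:6][CH2:8]C#N`. The step drawn here, read from left to right, is a transfer of two hydrogens from a dihydroarene to an alkene, drawn as one step.

Which bonds to hydrogen change? H9-C9 and C4-H4 break, and H9-C6 and H4-C8 form. H9 passes from C9 to C6, and H4 passes from C4 to C8.

What gives up these two hydrogens? `O=C([C:5]1=C[CH:3]=[CH:2][CH2:9][CH2:4]1)C(F)(F)F` is a six-membered carbon ring with two double bonds, one between C5 and its unlabelled ring neighbour and one between C3 and C2. C9 and C4 are adjacent methylene groups of that ring. Each holds one of the hydrogens that leave, H9 on C9 and H4 on C4, beside a second hydrogen that stays. C9 is also bonded to C2, and C4 is also bonded to C5. C5 carries the one substituent of the ring, a carbonyl group whose carbon bears a trifluoromethyl group.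

What takes them up? `N#C/[CH:6]=[CH:8]/C#N` is an alkene with a double bond between C6 and C8. Each of these two carbons bears one hydrogen and one cyano group.

What is new in the products? In `O=C([c:5]1c[cH:3][cH:2][cH:9][cH:4]1)C(F)(F)F` the six-membered ring is a benzene ring: C9-C4, C9-C2 and C4-C5 gain double-bond character, C3-C2 gives up double-bond character, and C9 and C4 each bear one hydrogen. In `N#C[CH2:6][CH2:8]C#N` C6-C8 drops to a single bond, and C6 and C8 each bear two hydrogens and a cyano group.

Geometries from B3LYP-D3(BJ)/def2-SVP; on them electronic energies in the gas phase, barriers from the separated molecules. From B3LYP-D3(BJ)/def2-SVP to B3LYP-D3(BJ)/def2-TZVP this step's barrier goes from 21.2 kcal/mol to 25.2 kcal/mol: by +4.0 kcal/mol. In its class, 32 steps computed alike, the same change comes to +4.1 kcal/mol in the median and to between +3.4 kcal/mol and +4.9 kcal/mol in eight of ten: this step lies inside that span. The barrier at B3LYP-D3(BJ)/def2-SVP with the class's median added came within 0.8 kcal/mol of the barrier at B3LYP-D3(BJ)/def2-TZVP in eight of ten or more of these steps: allow for as much on a next step of the class. On this step itself 21.2 kcal/mol with the median added gives 25.3 kcal/mol, 0.1 kcal/mol from the 25.2 kcal/mol at B3LYP-D3(BJ)/def2-TZVP: within that allowance; without the median added the miss is 4.0 kcal/mol; this step is one of the 32 steps counted.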